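`CC[C:9](=[O:4])[N:3](C)[SiH:6](C)C>>CC/[C:9]([O:4][SiH:6](C)C)=[N:3]\C`

`C[N:3]([C:9](C(F)F)=[O:4])[SiH:6](C)C>>C/[N:3]=[C:9](\C(F)F)[O:4][SiH:6](C)C`

The two reactions drawn here belong to one class: read from left to right, each is a 1,3-shift of a silyl group from nitrogen to oxygen.

The single change between the two structures is the group on C9: the ethyl member has an ethyl group there, the difluoromethyl member a difluoromethyl group. Each starting molecule is an amide, a propanamide in the ethyl member and a difluoroacetamide in the difluoromethyl member. C9 is the carbonyl carbon, double-bonded to O4 and single-bonded to N3. N3 carries a methyl group and the silicon atom Si6, and Si6 holds one hydrogen and two methyl groups. In the same step, for both members, Si6-O4 forms and Si6-N3 breaks. C9-O4 drops to a single bond, and N3-C9 rises to a double bond. The changed group hangs on C9, the atom between N3 and O4. C9 makes no new bond to another atom and loses none of its three neighbours, and it sits next to both atoms whose bonds to silicon form or break. Each product is a silyl imidate, with the dimethylsilyl group on O4 and the methyl group still on N3.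

The geometries come from the gas phase for both media; a gap is called only where it is larger than 1.0 kcal/mol; all barriers here are electronic energies from one level, B3LYP-D3(BJ)/def2-SVP; the zero of both barriers is the reactant at its lowest located minimum.

In the gas phase, the ethyl member has a barrier of 17.5 kcal/mol and the difluoromethyl member one of 18.4 kcal/mol; the gap, 0.9 kcal/mol, is too close to call.

In a conductor-like polarizable continuum model of toluene the calculation gives 17.3 kcal/mol for the ethyl member and 18.9 kcal/mol for the difluoromethyl member; the gap is 1.6 kcal/mol, and the lower barrier is the ethyl member's.

Going from the gas phase to the conductor-like model of toluene, the barrier of the ethyl member moves by -0.2 kcal/mol, that of the difluoromethyl member by +0.5 kcal/mol; the gap, the difluoromethyl member's barrier less the ethyl member's, goes from +0.9 kcal/mol to +1.6 kcal/mol: a move of 0.7 kcal/mol.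

Over 244 counted pairs, made of 171 reactions of this class, the same change of medium moves a barrier by 0.4 kcal/mol in the median and a pair's gap by 0.1 kcal/mol, sizes without sign; eight of ten gaps move by 0.3 kcal/mol or less; among the 162 pairs with a called gap in the gas phase the order is the same in the conductor-like model of toluene for 155, the other way round for none and too close to call for 7; the count takes in this pair too.

When a further pair of the class is taken up, the estimate of the gap in the conductor-like model of toluene is the gap in the gas phase, to within 0.3 kcal/mol in eight cases of ten; a barrier by itself moves by 0.4 kcal/mol in the median, at least twice as far as a gap (0.1 kcal/mol); how true the continuum model is lies outside these numbers.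

Worked on this pair: a move of 0.7 kcal/mol, beyond the allowance of 0.3 kcal/mol; and an order that cannot be called in the gas phase is called in the conductor-like model of toluene: the lower barrier is the ethyl member's.

How often such an estimate holds was counted on some computed cases of the class; for further cases it may hold less often.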